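The alkene `C[C:4](C)=[CH:1]C(=O)N(C)C` has two carbons at its double bond, and they carry different groups. C1 bears the dimethylamide group and one hydrogen, with the carbonyl carbon of that group bonded directly to C1; C4 bears two methyl groups. The azide `C=C[N:9]=[N+:6]=[N-:8]` is a chain of three nitrogens. N9 at one end carries the vinyl group, N6 in the middle has a formal positive charge, and N8 at the other end has a formal negative charge and carries no group. The reaction as drawn is `C=C[N:9]=[N+:6]=[N-:8].CN(C)C(=O)[CH:1]=[C:4](C)C>>C=C[N:9]1[N:6]=[N:8][C@@H:1](C(=O)N(C)C)[C:4]1(C)C`. As drawn, from left to right, this step is a 1,3-dipolar cycloaddition of an azide to an alkene. Two bonds form: N9-C4 links the end of the azide that bears the vinyl group to the carbon with the two methyl groups, and N8-C1 links the free end of the azide to the carbon with the dimethylamide group. The product `C=C[N:9]1[N:6]=[N:8][C@@H:1](C(=O)N(C)C)[C:4]1(C)C` contains a five-membered ring of three nitrogens and two carbons. The vinyl group remains on N9, the dimethylamide group remains on C1, and both methyl groups remain on C4. The carbon-carbon double bond of the vinyl group is still there in the product as drawn. C4-C1 drops to a single bond, and N9-N6 drops to a single bond.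

The path comes next. The setting, unless another is named: electronic energy, B3LYP-D3(BJ)/def2-SVP, the gas phase, with a barrier measured from the complex of the two partners. Bond orders are Wiberg bond orders in the IAO basis. The atoms to watch are the pairs that the new bonds link. For N9 and C4, and for N8 and C1, the point at 3% of the stretch of the path in which the bonds change has an electronic energy at B3LYP-D3(BJ)/def2-SVP in the gas phase of 13.4 kcal/mol above the complex of the two partners, with 2.49 Å for N9-C4 (bond order 0.06), 2.65 Å for N8-C1 (0.05). Where on the path does the transition state lie? 44% of the stretch of the path in which the bonds change lies before the transition state. How high does it stand? The calculation gives a barrier of 21.7 kcal/mol at B3LYP-D3(BJ)/def2-SVP in the gas phase, in electronic energy, above the complex of the two partners, and beside it stands a barrier of 25.6 kcal/mol at ωB97M-V/def2-TZVP//B3LYP-D3(BJ)/def2-SVP in the gas phase, in electronic energy, above the complex of the two partners. How far have the two forming bonds come in bond order at that point? At the transition state the two forming bonds stand, on average, at 35% of their change in bond order; under 40% counts as early and over 60% as late, so it is early; the per cent of the stretch measures something else, the place on the way. The path has a single stage. Back at the pairs N9, C4 and N8, C1, the point at 76% of the stretch of the path in which the bonds change has an electronic energy at B3LYP-D3(BJ)/def2-SVP in the gas phase of 10.5 kcal/mol above the complex of the two partners, with 1.84 Å for N9-C4 (bond order 0.67), 1.80 Å for N8-C1 (0.75). From the point at 76% of that stretch the energy has 25.1 kcal/mol yet to fall to the minimum at the product end of the path. The step carries a -14.6 kcal/mol reaction energy at B3LYP-D3(BJ)/def2-SVP in the gas phase, in electronic energy, between the minima at the two ends of the path.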